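`Br[c:2]1[cH:6][cH:9]o[cH:1]1.c1coc([C:4](c2ccco2)=[S:5])c1`

On the thiocarbonyl side, C4 carries two furan rings, each joined through the ring carbon next to its oxygen, and S5 is bound to C4 alone. On the other side, a bromofuran has hydrogen on C1 and on C9, the two carbons flanking the ring oxygen, and bromine on C2, right next to C1; C6 carries a hydrogen and lies between C2 and C9. The whole reaction is drawn as `Br[c:2]1[cH:6][cH:9]o[cH:1]1.c1coc([C:4](c2ccco2)=[S:5])c1>>Br[C:2]1=[CH:6][C@H:9]2O[C@@H:1]1[C:4](c1ccco1)(c1ccco1)[S:5]2`. The step drawn here, read from left to right, is a hetero-Diels-Alder reaction of a diene with a thiocarbonyl compound. The diene is the bromofuran `Br[c:2]1[cH:6][cH:9]o[cH:1]1`, with C1, C2, C6 and C9 as its four carbons, and the thiocarbonyl compound is the thioketone `[S:5]=[C:4](c1ccco1)c1ccco1`, with C4 double-bonded to S5. The product is `BrC1=C[C@H]2O[C@@H]1C(c1ccco1)(c1ccco1)S2`, one bridged molecule holding all the atoms of both.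

Two bonds form. C1-C4 is new and joins the ring carbon beside the bromine-bearing C2 to the carbon with the two furan rings. C9-S5 is new and joins the other carbon flanking the oxygen to the sulfur. C4-S5 drops to a single bond. C1-C2 drops to a single bond. C6-C9 drops to a single bond. C2-C6 rises to a double bond. The new six-membered ring holds one sulfur and five carbons, and the old ring oxygen spans it as a one-atom bridge. C1 and C9 are stereocentres in the product, each with one hydrogen, and C4 has four single bonds and no hydrogen.

The comparison is of electronic energies in the gas phase; the geometries come from B3LYP-D3(BJ)/def2-SVP and stay the same at both levels; by reaction energy is meant the difference between the separate, relaxed molecules of the two sides. The reaction energy of this step is -0.7 kcal/mol at B3LYP-D3(BJ)/def2-SVP, -9.1 kcal/mol at ωB97M-V/def2-TZVP; the shift is -8.4 kcal/mol. Among the 160 steps counted for this class, the same change of level shifts the reaction energy by -3.8 kcal/mol in the median, by -5.9 kcal/mol to -1.6 kcal/mol in eight of ten; among those counted, this step lies under that span. On a further step of the class, take 3.8 kcal/mol off the value at B3LYP-D3(BJ)/def2-SVP, and the result estimates that step's reaction energy at ωB97M-V/def2-TZVP, give or take 2.2 kcal/mol, that span's farthest reach from its median; that margin is on the change of level alone; in this class the margin exceeds half of the median shift (2.2 kcal/mol against 3.8 kcal/mol): eight of ten counted steps shift the same way, by anything from -5.9 kcal/mol to -1.6 kcal/mol, so the rule gives the direction rather than the size. For this step the rule yields -0.7 kcal/mol less 3.8 kcal/mol, that is -4.5 kcal/mol; the calculation at ωB97M-V/def2-TZVP has -9.1 kcal/mol; the two values lie 4.6 kcal/mol apart, outside the margin; the rule aside, 8.4 kcal/mol separates the value at B3LYP-D3(BJ)/def2-SVP from the value at ωB97M-V/def2-TZVP.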